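Groups around the reacting atoms, read off the drawing `c1(cccc(c1)[C@@H]([CH:4]C)C1CC1)O[C@H]1c2ccc(cc2CC1)-c1cc(OC)ncc1.C(OC)([CH:2]=[CH2:3])=O>>[CH:2]([CH2:3][C@H:4]([C@H](c1cccc(O[C@@H]2CCc3cc(ccc32)-c2cc(OC)ncc2)c1)C1CC1)C)C(OC)=O`: C4 is the radical carbon of the substrate, and it carries a methyl group. Its other neighbour is a carbon bearing a cyclopropyl ring and an aryl ring. C3 is the methylene end of the methyl acrylate, and C2 next to it bears the ester group.

One bond forms, C4-C3, and C3-C2 falls to a single bond. As drawn, the step is an addition of a carbon radical to an alkene that bears an acceptor group.

The forecaster judged the radical to be nucleophilic and the alkene to be electron-poor. It reasoned that donation from the radical into the acrylate's low-lying empty orbital should favour the transition state. The forecaster expected a clearly exothermic step, with a new carbon-carbon single bond in place of a pi bond. That should mean an early transition state with a long forming bond.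

The branching next to C4 should hinder the approach somewhat. The forecaster expected that penalty to stay small because the forming bond should be long. It pictured the acrylate lying against the aromatic rings in the reactants. Losing part of that contact at the transition state should add to the barrier.

Now the calculated structures. The transition state has a C4-C3 length of 2.32 Å in the transition state and a C3-C2 distance of 1.35 Å in the transition structure. On the forming bond: the forecast of 2.30 Å for C4-C3 is 0.02 Å shorter than the calculated value. For C3-C2, the calculation also has C3-C2 of length 1.32 Å in the path's first minimum and a C3-C2 distance of 1.48 Å in the path's last minimum, and beside these stands a C4-C3 distance of 1.56 Å at the path's product end.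

Next, the energies: the measure is gas-phase electronic energy, from the partners' complex. OrbMol v2 (a neural network potential) produced the structures and energies. For this step the computation shows a 3.2 kcal/mol barrier. The blind guess of 8.0 kcal/mol for the barrier lies 4.8 kcal/mol over the calculated value. The step as a whole comes with a -26.1 kcal/mol reaction energy from start to end of the path. The start is one located arrangement of the partners, in one conformer, which need not be the lowest. The potential approximates ωB97M-V with def2-TZVPD.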